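`CCC[N-:7]/[N+:9](C)=[N:8]/C.FC(F)(F)[C:6]#[CH:3]`

Two molecules stand on the left of the drawn reaction, and the groups at their reacting atoms can be read directly from it, with a propyl group on N7, methyl groups on N9 and N8, a trifluoromethyl group on C6 and a hydrogen on C3: `CCC[N-:7]/[N+:9](C)=[N:8]/C.FC(F)(F)[C:6]#[CH:3]>>CCC[N:7]1[N:9](C)[N:8](C)[C:6](C(F)(F)F)=[CH:3]1`. As drawn, from left to right, this step is a 1,3-dipolar cycloaddition of an azimine to an alkyne.

The azimine `CCC[N-:7]/[N+:9](C)=[N:8]/C` is an open chain of three nitrogens. N7, at one end, carries the propyl group and a formal negative charge. N9, in the middle, carries a methyl group and a formal positive charge, and a single bond joins it to N7. N8, at the other end, carries the second methyl group and no formal charge, and a double bond joins it to N9. The partner `[CH:3]#[C:6]C(F)(F)F` is a terminal alkyne. Its triple bond links C6, which carries the trifluoromethyl group, to C3, which carries the one hydrogen of the molecule.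

The drawing pairs each end of the nitrogen chain with one carbon of the alkyne. The methyl-bearing N8 meets the trifluoromethyl-bearing C6, and the new bond N8-C6 forms. The propyl-bearing N7 meets the hydrogen-bearing C3, and the new bond N7-C3 forms. N8-N9 drops to a single bond. C6-C3 stands as a double bond on the right of the drawing. At the saddle point, the reacting atoms N7, N9, N8, C6 and C3 form a ring of five atoms.

The product `CCC[N:7]1[CH:3]=[C:6](C(F)(F)F)[N:8](C)[N:9]1C` holds a new five-membered ring of three nitrogens and two carbons, with no formal charge on any of them. In it, N7 bears the propyl group, N9 and N8 bear one methyl group each, C6 bears the trifluoromethyl group and C3 bears the hydrogen.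

B3LYP-D3(BJ)/def2-SVP for energies, geometries and harmonic frequencies alike, ideal gases at 298.15 K and 1 atm each; in this class two molecules meet at the saddle point, and barriers count from the separated molecules. A Gibbs free energy of activation adds to the electronic barrier the changes in zero-point energy, thermal enthalpy and, times minus the temperature, entropy. The barrier goes from 7.0 kcal/mol in electronic energy to 20.8 kcal/mol in free energy: by +13.8 kcal/mol. Two molecules become one unit at the saddle point, so free motion turns into vibration: the entropy term alone comes to +12.9 kcal/mol. In the 338 reactions counted for this class the median correction is +13.7 kcal/mol, four in five from +12.1 kcal/mol to +14.7 kcal/mol; here it lies inside that range. What to try on a further reaction of the class: add 13.7 kcal/mol, allow a margin of 1.6 kcal/mol; at least four cases in five stayed inside that. 7.0 kcal/mol plus 13.7 kcal/mol makes 20.7 kcal/mol; computed: 20.8 kcal/mol; the gap, 0.1 kcal/mol, lies inside the margin.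

How often such an estimate holds was counted on some computed cases of the class; for further cases it may hold less often.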